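Which bonds have to be made and broken in `FC(F)(F)c1cccc[n:2]1.FC(F)(F)[C:5](=[O:9])[O:4][OH:7]>>FC(F)(F)c1cccc[n+:2]1[O-:7].FC(F)(F)[C:5]([OH:9])=[O:4]`, and what is each molecule on the two sides?

As drawn, from left to right, this step is an oxidation of a pyridine at nitrogen to its N-oxide by a peracid.

Two bonds form, N2-O7 and H7-O9, and two break, O7-H7 and O7-O4. The left side holds two neutral molecules. One is a pyridine, a six-membered ring with a single ring nitrogen, N2, which bears no oxygen and no formal charge. A trifluoromethyl group stands on the ring carbon directly beside N2. The other is the peracid. Its carbonyl carbon C5 is doubly bonded to O9 and singly bonded to O4, and it bears a second trifluoromethyl group. O4 is joined to O7 in a peroxide link, and O7 carries the hydrogen H7. The right side also holds two neutral molecules. One is the N-oxide, in which O7 has N2 as its one bonded partner. N2 carries a formal positive charge there and O7 a formal negative charge. The other is a carboxylic acid, in which the former H7 is bonded to O9 and O4 has no bond to O7. On this side C5-O9 drops to a single bond and O4-C5 rises to a double bond, with O9 as the hydroxyl oxygen and O4 as the carbonyl oxygen.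

The two reaction energies told here are taken between the separate, relaxed molecules of the two sides, as the product side's energy less the reactant side's; throughout this class two molecules become two others; energies, geometries and harmonic frequencies alike come from B3LYP-D3(BJ)/def2-SVP, gas phase; free energies are for ideal gases at 298.15 K, each species at 1 atm; the entropy term of a correction is minus that temperature times the change of entropy, so a loss of entropy gives it a plus sign. In electronic energy the reaction energy is -26.0 kcal/mol, in free energy -24.1 kcal/mol: this step's correction comes to +1.9 kcal/mol. By itself the entropy term is +1.4 kcal/mol: no molecule is gained or lost, so almost none of the free motion becomes vibration, or vibration free motion; the rest of the correction, +0.5 kcal/mol, is zero-point energy and thermal enthalpy. Over all 2,488 computed steps in which two molecules become two others, whatever their class, none larger than 24 non-hydrogen atoms, the corrections have +1.9 kcal/mol as their median, and four in five of them lie from -0.1 kcal/mol to +3.9 kcal/mol; a step of an unknown class can go by the rule by the count of molecules: its electronic reaction energy alone, with a margin of 3.9 kcal/mol. A step run backwards has the opposite correction, though, so that estimate holds only for steps like those counted. Among 58 counted steps of this class the median correction is +1.0 kcal/mol; +0.8 kcal/mol to +1.7 kcal/mol holds four in five; this step's own correction lies over that range. The reaction energy in free energy of a further step of this class is estimated as its electronic reaction energy plus 1.0 kcal/mol, the margin being 0.7 kcal/mol, and at least four in five of the counted corrections lie that near the median; both margins are on the correction between the two kinds of energy, neither on the level's own error; the class's margin, 0.7 kcal/mol, is more than half of its median correction's 1.0 kcal/mol: the class's rule tells the sign of the correction rather than its size. This step by the count of molecules: -26.0 kcal/mol unchanged, against -24.1 kcal/mol from the calculation, a gap of 1.9 kcal/mol, inside the count's margin of 3.9 kcal/mol. The class's rule, worked likewise: -26.0 kcal/mol plus 1.0 kcal/mol gives -25.0 kcal/mol, and that lies 0.9 kcal/mol from the computed -24.1 kcal/mol, outside the class's margin of 0.7 kcal/mol; of the two the class's rule lands nearer.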